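In `CO[C:1](=[O:8])[N-:2][N+:7]#[C:6]c1cc(F)cc(F)c1>>CO[c:1]1[o:8][c:6](-c2cc(F)cc(F)c2)[n:7][n:2]1`, no bond has to be broken, and the one bond that has to be made is C6-O8. The step drawn here, read from left to right, is a ring closure of an N-acyl nitrile imine to a 1,3,4-oxadiazole. The ring closes through the carbonyl oxygen of the alkoxycarbonyl group on nitrogen, not through that group's alkoxy oxygen. The reactant `CO[C:1](=[O:8])[N-:2][N+:7]#[C:6]c1cc(F)cc(F)c1` is an open chain. Its carbonyl carbon C1 carries a methoxy group, the doubly bonded oxygen O8 and the nitrogen N2. N2 bears the formal negative charge and is bonded to N7, which bears the formal positive charge. N7 is triply bonded to C6, and C6 carries a phenyl ring with fluorine at both meta positions. None of the atoms in the chain O8, C1, N2, N7, C6 bears a hydrogen. O8 and C6 stand at the two ends of that chain, so the new bond C6-O8 closes a ring. The product `CO[c:1]1[n:2][n:7][c:6](-c2cc(F)cc(F)c2)[o:8]1` holds a five-membered ring of one oxygen, two nitrogens and two carbons, and it carries no formal charge. In the drawing, C1-O8 drops to a single bond and N2-C1 rises to a double bond, while C6-N7, triple in the reactant, is double in the product. C6 has two neighbours in the reactant, N7 and a carbon of the phenyl ring, and gains O8 as its third in the product. O8 has C1 as its one neighbour in the reactant and has two neighbours in the product. Barriers are heights above the reactant at its lowest located minimum; a solvent model enters by single points alone, on the geometries optimised in the gas phase; barriers are told in electronic energy, at B3LYP-D3(BJ)/def2-SVP. This step's barrier is 11.4 kcal/mol in the gas phase and 12.7 kcal/mol in a conductor-like polarizable continuum model of acetonitrile; that makes a shift of +1.3 kcal/mol. With 134 steps of this class counted, this change of medium moves the barrier by +1.5 kcal/mol in the median; +0.6 kcal/mol to +1.9 kcal/mol covers eight of ten steps; this step is one of the counted; it lies within that span. Turning to a further step of this class, its barrier in the gas phase plus 1.5 kcal/mol stands for the one in the conductor-like model of acetonitrile; the margin that goes with the estimate is 0.9 kcal/mol (so far does the span reach from its median); what the margin covers is the shift's spread among the counted steps, not a model's error; the margin of this class is larger than half of its median shift (0.9 kcal/mol against 1.5 kcal/mol): in eight of ten counted steps the barrier shifts the same way, by +0.6 kcal/mol at one end and +1.9 kcal/mol at the other. On the present step 11.4 kcal/mol plus 1.5 kcal/mol comes out at 12.9 kcal/mol; computed in the conductor-like model of acetonitrile, the barrier is 12.7 kcal/mol; the two lie 0.2 kcal/mol apart, inside the margin; the barrier in the gas phase, left as it is, lies 1.3 kcal/mol from the value computed in the conductor-like model of acetonitrile.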